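A: Start with the drawn reactant, `C[C@@H:7]([CH:3]=[O:8])[C:5](=O)[NH2:6]`. C7 is the stereocentre and carries a methyl group, the aldehyde carbon C3 and the amide carbon C5. C3 bears H3 and the double bond to O8. C5 bears its own carbonyl oxygen and the amino nitrogen N6.

B: And the products?

A: Three fragments: `[C-:3]#[O+:8]`, `C[CH:7]=[C:5]=O` and `[NH3:6]`. H3 has to move across, so C3-H3 breaks and N6-H3 forms. C7-C3 breaks, which sets the carbon monoxide free. C5-N6 breaks, which sets the ammonia free. The reacting atoms H3, C3, C7, C5 and N6 make a ring of five atoms at the transition state.

B: Three bonds are lost and one is made. What would one expect from that, with nothing but the structures in hand?

A: The forecaster reasoned that strong bonds are cut in an open-chain molecule with no catalyst, so the barrier should be large. It thought the aldehyde hydrogen would be reluctant to go to a weakly basic amide nitrogen.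

B: And the timing?

A: The forecaster argued that the arriving hydrogen would turn the nitrogen into a leaving group, so C5-N6 should part along with the transfer. It expected the loss of carbon monoxide to be the most reluctant part, so C7-C3 should lengthen afterwards. That would make two stages along the path. The forecaster judged that the transition state would have to look like the ketene and the ammonia, so it should be late.

B: Then let us walk the path. Conventions, please.

A: For the energies, the level is B3LYP-D3(BJ)/def2-SVP in the gas phase and the energies are given in electronic energy, unless something else is named; a barrier is counted from the minimum at the reactant end of the path. For the bonds, by bond order is meant the Wiberg bond order in the IAO basis.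

B: Where is the top, and where does H3 stand there between C3 and N6?

A: The calculation gives the summit as follows: at 27% of the stretch of the path in which the bonds change the electronic energy at B3LYP-D3(BJ)/def2-SVP in the gas phase is 56.1 kcal/mol above the minimum at the reactant end of the path, with N6-H3 at 1.23 Å (bond order 0.51), C3-H3 at 1.51 Å (0.39), C5-N6 at 1.51 Å (0.86), C7-C3 at 2.07 Å (0.47).

B: What about the two bonds to the hydrogen along the whole path?

A: By the calculation, along the path C3-H3 and N6-H3 change together.

B: The forecaster had a sequence for the two heavy-atom bonds.

A: On the sequence: the blind forecast that C5-N6 would change before C7-C3 along the path does not hold: along the path C7-C3 changes before C5-N6.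

B: And the position of the summit?

A: On that, the forecast that the transition state would be late does not hold: judged by how far the bond changes have come, the transition state is central.

B: How high is the climb?

A: The calculation gives a 56.1 kcal/mol barrier in electronic energy above the minimum at the reactant end of the path at B3LYP-D3(BJ)/def2-SVP in the gas phase. With the second functional on the same geometry it gives a 58.7 kcal/mol barrier in electronic energy above the minimum at the reactant end of the path at ωB97M-V/def2-TZVP//B3LYP-D3(BJ)/def2-SVP in the gas phase.

B: Against the guess?

A: On the height, the blind forecast of 72.0 kcal/mol for the barrier in electronic energy above the minimum at the reactant end of the path at B3LYP-D3(BJ)/def2-SVP in the gas phase came out 15.9 kcal/mol too high.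

B: Now the far end. Look at what still holds the nitrogen to C5, and at how the carbon monoxide stands off from C7.

A: At the product end the calculation finds that at 99% of the stretch of the path in which the bonds change the electronic energy at B3LYP-D3(BJ)/def2-SVP in the gas phase is 43.9 kcal/mol above the minimum at the reactant end of the path, with N6-H3 at 1.02 Å (bond order 0.91), C3-H3 at 2.54 Å (0.02), C5-N6 at 2.23 Å (0.21), C7-C3 at 2.96 Å (0.05).

B: Does the path between these points show separate stages?

A: On the shape of the path, the blind forecast that the path would run in two stages does not hold: the path runs in one stage.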